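`N/[C:3]([NH:8]O)=[NH+:4]/[N-:9]O`

The case turns on a ring of five atoms: H8, N8, C3, N4 and N9. In the reactant `N/[C:3]([NH:8]O)=[NH+:4]/[N-:9]O`, H8 is bonded to N8, N8 to C3, C3 to N4 and N4 to N9; the ring is completed where H8 meets N9. N8 carries a hydroxy group besides H8, and N9 carries a hydroxy group as well. As drawn, N4 bears a formal positive charge and N9 a formal negative one, and C3 holds an amino group outside the ring.

The product `N/[C:3](=[N:8]\O)[NH:4][NH:9]O` is drawn with neither formal charge. The hydrogen has changed its place. N9-H8 forms. N8-H8 breaks. In the drawn structures C3-N8 rises to a double bond, and N4-C3 drops to a single bond. The whole event is thus the passage of one hydrogen across a short gap, with the double bond at C3 moving from one nitrogen neighbour to the other.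

Three questions are open. Where on the path does the transition state lie? How high is it? Do the two bonds to H8 change together or one after the other?

Two conventions are needed for what comes next. For the bonds, bond orders are Wiberg bond orders in the IAO basis. For the energies, unless something else is named, an energy here is an electronic energy at B3LYP-D3(BJ)/def2-SVP in the gas phase, and a barrier is counted from the minimum at the reactant end of the path.

The path is taken from the reactant end, and the thing to look at there is the position of H8 between its two nitrogen atoms. The calculation gives a point near the start of the stretch: 2% into the stretch of the path in which the bonds change, the electronic energy at B3LYP-D3(BJ)/def2-SVP in the gas phase stands at 0.5 kcal/mol above the minimum at the reactant end of the path; N9-H8 is 1.88 Å long (bond order 0.13), N8-H8 is 1.07 Å long (0.76).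

The next place to look is the top of the profile, again with attention to the two distances from H8 and to the two bond orders that go with them. According to the calculation, the transition state comes at 32% of the stretch of the path in which the bonds change. At that place on the path, 32% into the stretch of the path in which the bonds change, the electronic energy at B3LYP-D3(BJ)/def2-SVP in the gas phase stands at 1.5 kcal/mol above the minimum at the reactant end of the path; N9-H8 is 1.58 Å long (bond order 0.27), N8-H8 is 1.15 Å long (0.62).

The height of this point is the second question. The calculation along the path gives a barrier of 1.5 kcal/mol in electronic energy above the minimum at the reactant end of the path at B3LYP-D3(BJ)/def2-SVP in the gas phase. A single-point energy on the same geometries gives a barrier of 1.2 kcal/mol in electronic energy above the minimum at the reactant end of the path at ωB97M-V/def2-TZVP//B3LYP-D3(BJ)/def2-SVP in the gas phase. Both values are results of a model, and they are quoted here as such.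

There remains the question of sequence for the two bonds to the migrating hydrogen. On this the calculation is explicit: along the path N8-H8 and N9-H8 change together.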